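`CC(=O)[CH:3]=[N+:4]=[N-:6].C[C:2](C=O)=[CH2:1]`

The bonds change within a ring of five atoms: C1, C2, C3, N4 and N6. Three of them come from the diazo ketone `CC(=O)[CH:3]=[N+:4]=[N-:6]`, in which C3 carries the acetyl group and a hydrogen, N4 is the central nitrogen with the formal positive charge, and N6 is the terminal nitrogen with the formal negative charge. The other two come from the unsaturated aldehyde `C[C:2](C=O)=[CH2:1]`, in which C1 is the methylene end of the double bond and C2 bears both the methyl group and the formyl group. The product `CC(=O)[C@@H:3]1[N:4]=[N:6][CH2:1][C@:2]1(C)C=O` holds all five atoms in one ring.

Reading the drawn structures side by side gives the list of changes. C3-C2 forms, joining the carbon of the diazo group to the substituted carbon of the alkene. N6-C1 forms, joining the terminal nitrogen to the methylene end. C3-N4 drops to a single bond, and C2-C1 drops to a single bond. The formal charges on N4 and N6 are gone in the product, and the ring keeps one double bond, between the two nitrogen atoms. Both C2 and C3 become stereocentres.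

Several things are open. How high is the barrier? Where along the path does the transition state lie? Is there a pause between the bond changes, or do they run through in a single sweep? And where does each of the two new bonds reach the midpoint of its change?

Two conventions are needed for the answers. For the bonds, by bond order is meant the Wiberg bond order in the IAO basis, by charge the IAO charge. For the energies, energies are given in electronic energy at B3LYP-D3(BJ)/def2-SVP in the gas phase, unless something else is named, and a barrier is counted from the complex of the two partners.

The path is followed from the reactant end, with attention on the two distances that have to close across the ring. According to the calculation, at 4% of the stretch of the path in which the bonds change the electronic energy at B3LYP-D3(BJ)/def2-SVP in the gas phase is 9.1 kcal/mol above the complex of the two partners, with C3-C2 at 2.75 Å (bond order 0.04), N6-C1 at 2.49 Å (0.08).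

The next thing to look for is the top of the profile. On the scale of bond change, the transition state lies at 46% of the stretch of the path in which the bonds change, and judged by how far the bond changes have come, the transition state is early. At that place, at 46% of the stretch of the path in which the bonds change the electronic energy at B3LYP-D3(BJ)/def2-SVP in the gas phase is 21.1 kcal/mol above the complex of the two partners, with C3-C2 at 2.31 Å (bond order 0.31), N6-C1 at 2.01 Å (0.46). The computed profile has a barrier in electronic energy above the complex of the two partners at B3LYP-D3(BJ)/def2-SVP in the gas phase that comes to 21.1 kcal/mol. A single-point energy on the same geometries yields a barrier in electronic energy above the complex of the two partners at ωB97M-V/def2-TZVP//B3LYP-D3(BJ)/def2-SVP in the gas phase that comes to 23.5 kcal/mol.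

As for the course of the changes, along the path the bonds change in one stage. Each new bond has its own midpoint: N6-C1 reaches half of its change at 49% of the stretch of the path in which the bonds change, and C3-C2 reaches half of its change at 60% of that stretch.

What remains is the product end, where the two new contacts across the ring are looked at once again. There, at 98% of the stretch of the path in which the bonds change the electronic energy at B3LYP-D3(BJ)/def2-SVP in the gas phase is 7.9 kcal/mol below the complex of the two partners, with C3-C2 at 1.72 Å (bond order 0.85), N6-C1 at 1.51 Å (0.97).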